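Start at the reactant end of the path, with both partners as drawn: `c1ccc([C:9]#[N+:2][S-:3])cc1.COC(OC)[C:1]#[CH:4]>>COC(OC)[c:1]1[s:3][n:2][c:9](-c2ccccc2)[cH:4]1`.

As drawn, from left to right, this step is a 1,3-dipolar cycloaddition of a nitrile sulfide to an alkyne.

Take the left-hand partner first. A phenyl ring is bonded to C9, C9 is joined to N2 by a triple bond, and S3 is bonded to the other side of N2. N2 carries the positive formal charge and S3 the negative one, so the atoms that react in this partner form a chain of three: C9, N2 and S3.

The right-hand partner is a small alkyne. C4 is the end carbon and carries a hydrogen; C1 is the inner carbon, and it is bonded to a carbon that holds two methoxy groups and a hydrogen.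

Now look at the right side of the drawing. The product holds a five-membered ring, with the phenyl ring and the carbon with the two methoxy groups as its substituents. Matching up the labels, C9-C4 forms and S3-C1 forms, which ties the two partners into that ring. In the drawing of the partners, C9-N2 and C4-C1 are triple bonds.

The drawing says which atoms end up joined. It says nothing on the energy along the way, and that is what a chemist planning this reaction wants to know.

Unless something else is named, an energy here is an electronic energy at B3LYP-D3(BJ)/def2-SVP in the gas phase and a barrier is counted from the complex of the two partners. The bond orders are of Wiberg's kind, in the IAO basis.

Where on the path does the transition state lie? The transition state comes at 23% of the stretch of the path in which the bonds change. The atoms to look at there are C9 and C4 on one side, S3 and C1 on the other. Once 23% of the stretch of the path in which the bonds change lies behind, the electronic energy at B3LYP-D3(BJ)/def2-SVP in the gas phase has come to 18.0 kcal/mol above the complex of the two partners; C9-C4 measures 2.33 Å (bond order 0.22), S3-C1 measures 2.72 Å (0.20).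

How high is the barrier to this point? The calculation gives a barrier of 18.0 kcal/mol above the complex of the two partners, in electronic energy at B3LYP-D3(BJ)/def2-SVP in the gas phase. Repeating the energy with a second method gives a barrier of 19.2 kcal/mol above the complex of the two partners, in electronic energy at ωB97M-V/def2-TZVP//B3LYP-D3(BJ)/def2-SVP in the gas phase.

How far have the forming bonds changed at this transition state? The two forming bonds have made 17% of their change in bond order at the transition state, on average: by that measure (under 40% early, over 60% late) it is early; where it lies on the way, in per cent of the stretch, is another measure. The path has a single stage.

Then return to C9-C4 and S3-C1, on the other side of the barrier. Once 96% of the stretch of the path in which the bonds change lies behind, the electronic energy at B3LYP-D3(BJ)/def2-SVP in the gas phase has come to 53.3 kcal/mol below the complex of the two partners; C9-C4 measures 1.48 Å (bond order 1.17), S3-C1 measures 1.88 Å (1.08).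

The path goes on beyond the point at 96% of that stretch: the energy there is still 19.5 kcal/mol above the minimum at the product end of the path. The step comes out with a reaction energy that comes to -72.8 kcal/mol between the minima at the two ends of the path, in electronic energy at B3LYP-D3(BJ)/def2-SVP in the gas phase. B3LYP-D3(BJ)/def2-SVP puts this step's reaction energy too high: on the same geometries ωB97M-V/def2-TZVP gives -81.2 kcal/mol.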